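`Cl[C:1]#[N+:2][O-:3].CN(C)C(=O)[C:9]#[N:5]`

The ring in which the bonds change has five atoms, C1, N2, O3, C9 and N5, and they come from two molecules: `Cl[C:1]#[N+:2][O-:3].CN(C)C(=O)[C:9]#[N:5]>>CN(C)C(=O)[c:9]1[o:3][n:2][c:1](Cl)[n:5]1`.

The step drawn here, read from left to right, is a 1,3-dipolar cycloaddition of a nitrile oxide to a cyano group.

What are the two molecules on the left? The nitrile oxide is a chain of three atoms: C1 is triple-bonded to N2, and N2 is singly bonded to O3, with a formal plus charge on N2 and a formal minus charge on O3. In the partner, the cyano group has C9 triple-bonded to N5.

What stands at the two reacting carbons? C1 carries a chlorine atom, and C9 carries the carbonyl carbon of a dimethylamide group.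

What stands on the right? There is one neutral molecule, with a five-membered ring of two carbons, two nitrogens and one oxygen, and every ring atom is drawn without a formal charge.

Which bonds are new? Two bonds form: C1-N5 joins the nitrile oxide carbon to the cyano nitrogen, and O3-C9 joins the nitrile oxide oxygen to the cyano carbon.

Which bonds are gone? No link between two atoms is lost on the product side. In a Kekulé drawing of the ring, C1-N2 drops to a double bond, and N5-C9 drops to a double bond as well.

Throughout this class two molecules become one; a single level serves throughout, B3LYP-D3(BJ)/def2-SVP in the gas phase, for geometries and harmonic frequencies too; both reaction energies are taken between the separate, relaxed molecules of the two sides, the reactant side's energy being taken off the product side's; 298.15 K, every species an ideal gas at 1 atm. For this step the calculation gives a reaction energy of -61.9 kcal/mol in electronic energy and of -43.9 kcal/mol in free energy: its correction is +18.0 kcal/mol. By itself the entropy term is +15.7 kcal/mol: of two molecules' translation and rotation only one molecule's is left in the product; the rest of the correction, +2.3 kcal/mol, is zero-point energy and thermal enthalpy. Over 22,021 computed steps of every class in which two molecules become one (up to 28 non-hydrogen atoms), around a median of +18.1 kcal/mol, four in five of the corrections lie from +16.1 kcal/mol to +19.7 kcal/mol; for a step whose class is not counted, that gives: electronic reaction energy plus 18.1 kcal/mol, margin 2.0 kcal/mol. The margin is too narrow for some kinds of joining, though, whose correction is only about 15 kcal/mol. Among 66 counted steps of this class the median correction is +17.4 kcal/mol; +16.2 kcal/mol to +18.4 kcal/mol holds four in five; this step's own correction lies inside that range. The class's rule gives a further step's reaction energy in free energy as its electronic reaction energy plus 17.4 kcal/mol, give or take 1.2 kcal/mol, as far as that range reaches from the median; neither margin says how accurate a reaction energy is at this level: each measures the spread of the correction. For this step the coarser estimate is -43.8 kcal/mol, the computed value -43.9 kcal/mol: 0.1 kcal/mol away, inside the coarser rule's margin of 2.0 kcal/mol. By the class's median, -61.9 kcal/mol plus 17.4 kcal/mol, the estimate for this step is -44.5 kcal/mol: a gap of 0.6 kcal/mol to the computed -43.9 kcal/mol, inside the class's margin of 1.2 kcal/mol; the nearer estimate is the coarser one.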